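Which bonds change in the step `COC(OC)[C-:3]([CH:2]=[CH2:5])[N+:4]#[C:6]C>>COC(OC)[C:3]1=[CH:2][CH2:5][C:6](C)=[N:4]1`, and what barrier does the calculation give for it?

C3 carries a dimethoxymethyl group, a carbon with one hydrogen and two methoxy groups. C3 also carries the formal negative charge and is bonded to C2 and N4. C2 bears one hydrogen and is double-bonded to C5, a methylene end with two hydrogens. N4 carries the formal positive charge and is triple-bonded to C6, and C6 bears a methyl group. The step drawn here, read from left to right, is a 1,5-electrocyclisation of a C-vinyl nitrile ylide.

The reacting atoms form an open chain that runs from C5 through C2, C3 and N4 to C6, and the two ends of this chain, C5 and C6, are unbonded in the reactant. These two ends join: C6-C5 is the new bond, and it is the one bond that forms. No bond breaks. C2-C5 drops to a single bond. C3-C2 rises to a double bond. C6-N4, a triple bond as drawn in the reactant, is a double bond as drawn in the product. C3-N4 is drawn as a single bond on both sides.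

What is new in the product is a five-membered ring with one nitrogen atom and two double bonds, and it carries no formal charge. C3 keeps the dimethoxymethyl group, C6 keeps the methyl group, and C5, the one saturated carbon of the ring, keeps its two hydrogens.

Gas phase, electronic energies, barriers from the reactant at its lowest located minimum; the geometries come from B3LYP-D3(BJ)/def2-SVP. The barrier of this step: 12.3 kcal/mol at B3LYP-D3(BJ)/def2-SVP; 11.3 kcal/mol at B3LYP-D3(BJ)/def2-TZVP; the move, -1.0 kcal/mol. In its class, 65 steps computed alike, the same change comes to -0.7 kcal/mol in the median and to between -1.2 kcal/mol and -0.5 kcal/mol in eight of ten: this step lies inside that span. What to allow for on a next step of this class computed alike: 0.5 kcal/mol around the barrier at B3LYP-D3(BJ)/def2-SVP with the class's median added, as in eight of ten or more of these steps. This step's own sum, 11.6 kcal/mol, misses its barrier at B3LYP-D3(BJ)/def2-TZVP by 0.3 kcal/mol: within the allowance; taken as it is, the barrier at B3LYP-D3(BJ)/def2-SVP misses that at B3LYP-D3(BJ)/def2-TZVP by 1.0 kcal/mol; this step is one of the 65 steps counted.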